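Which bonds have to be made and broken in `CC(C)(Cl)[C:3]#[CH:4].C[S:5][OH:7]>>CC(C)(Cl)/[CH:3]=[CH:4]/[S@:5](C)=[O:7]`? C3-H7 and C4-S5 form, and O7-H7 breaks. The step drawn here, read from left to right, is a syn addition of a sulfenic acid to an alkyne over five centres, giving the vinyl sulfoxide.

What do the two molecules bring to the reacting atoms? In the alkyne `[CH:4]#[C:3]C(C)(C)Cl`, the triple bond joins C3 and C4. C4 is the chain end and carries one hydrogen; C3 carries a carbon that bears two methyl groups and a chlorine atom. In the sulfenic acid `C[S:5][OH:7]`, S5 carries a methyl group and O7, and O7 carries H7.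

What is new in the product `C[S@:5](=[O:7])/[CH:4]=[CH:3]/C(C)(C)Cl`? C3-C4 is now a double bond, with the former H7 on C3 and S5 on C4. S5 bears its methyl group, C4 and a double bond to O7.

The geometries come from B3LYP-D3(BJ)/def2-SVP; the barriers, electronic energies in the gas phase, count from the separated molecules. 12.7 kcal/mol at M06-2X/def2-TZVP, 12.1 kcal/mol at ωB97M-V/def2-TZVP: this step's barrier moves by -0.6 kcal/mol between the two. In its class 338 steps are computed alike, median move -0.6 kcal/mol; between -1.1 kcal/mol and -0.3 kcal/mol fall eight of ten moves: this step lies inside that span. For a next step computed alike, put the ωB97M-V/def2-TZVP barrier at the M06-2X/def2-TZVP barrier plus the class's median, allowance 0.5 kcal/mol: eight of ten or more of the counted steps lay inside. Two distances for this step: 0.6 kcal/mol between its barriers at M06-2X/def2-TZVP and at ωB97M-V/def2-TZVP as they stand, 0.0 kcal/mol once the median is added (12.1 kcal/mol): the latter is within the allowance. This step belongs to the 338 steps counted.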